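Read from the drawing, `[CH:7]#[N+:6][CH2-:3].COc1ccccc1[C:1]#[C:2]C>>COc1ccccc1[C:1]1=[C:2](C)[CH2:3][N:6]=[CH:7]1` puts an ortho-methoxyphenyl group on C1 and a methyl group on C2, the two ends of the internal alkyne, while the other molecule carries one hydrogen on C7 and two hydrogens on C3. As drawn, from left to right, this step is a 1,3-dipolar cycloaddition of a nitrile ylide to an alkyne. On the left stands the ylide `[CH:7]#[N+:6][CH2-:3]`, a chain of three heavy atoms: C7 is joined to N6 by a triple bond, N6 bears the formal positive charge, and C3 is a methylene end with the formal negative charge. Its partner `COc1ccccc1[C:1]#[C:2]C` holds C1-C2 as a triple bond. On the right stands `COc1ccccc1[C:1]1=[C:2](C)[CH2:3][N:6]=[CH:7]1`, which carries no formal charges. This product contains a five-membered ring of four carbons and one nitrogen. Two bonds form: C7-C1 joins the hydrogen-bearing end of the ylide to the aryl-bearing alkyne carbon, and C3-C2 joins the methylene end to the methyl-bearing alkyne carbon. No bond breaks as drawn. In the product, C1-C2 is a double bond, and the carbon-nitrogen triple bond of the ylide is a carbon-nitrogen double bond. C3 has four single bonds there, two of them to hydrogen. Both levels are run on one set of geometries, from B3LYP-D3(BJ)/def2-SVP; each reaction energy is taken between the separate, relaxed molecules of the two sides; all energies are electronic energies in the gas phase. This step's reaction energy reads -89.9 kcal/mol at B3LYP-D3(BJ)/def2-SVP and -94.0 kcal/mol at ωB97M-V/def2-TZVP; that is a shift of -4.1 kcal/mol. For this class (296 counted steps), the shift has a median of -2.9 kcal/mol, eight of ten from -4.5 kcal/mol to -2.2 kcal/mol; this step is among those counted and lies inside that span. On a further step of the class, the reaction energy at ωB97M-V/def2-TZVP is estimated as the one at B3LYP-D3(BJ)/def2-SVP less 2.9 kcal/mol, usually to within 1.6 kcal/mol, that span's farthest reach from its median; what the margin covers is the shift's spread among the counted steps, not the error of either level. For this step the rule yields -89.9 kcal/mol less 2.9 kcal/mol, that is -92.8 kcal/mol, where ωB97M-V/def2-TZVP gives -94.0 kcal/mol, 1.2 kcal/mol away, inside the margin.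

How often such an estimate holds was counted on some computed cases of the class; for further cases it may hold less often.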